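On the left of `C1C[N+:5]([O-:4])=[CH:3]C1.c1ccc(C[C:1]#[CH:8])nc1>>c1ccc(C[C:1]2=[CH:8][O:4][N:5]3CCC[C@H:3]32)nc1`, C3 bears one hydrogen and is drawn double-bonded to N5, and these two atoms belong to a five-membered ring completed by three methylene groups. N5 carries a positive formal charge and holds O4, which carries a negative one. In the second molecule, C8 is the terminal carbon of the triple bond and bears a hydrogen. C1, its partner in that bond, bears a methylene group, and this links it to the carbon next to the nitrogen of a pyridine ring. On the right, C3-C1 and O4-C8 are new bonds. C3-N5 drops to a single bond, and C1-C8, drawn triple on the left, stands as a double bond. A new five-membered ring of C1, C8, O4, N5 and C3 shares the C3-N5 bond with the old ring, and the formal charges are gone. As drawn, from left to right, this step is a 1,3-dipolar cycloaddition of a nitrone to an alkyne.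

The saddle point and the minima on both sides were optimised at B3LYP-D3(BJ)/def2-SVP in gas phase, and at the saddle point the reacting atoms form a ring of five atoms. Every other level here is a single point on those geometries. How high does the saddle point lie above the separated molecules, what energy separates the two sides, and how far do these numbers differ from level to level? Here the level is B3LYP-D3(BJ)/def2-SVP in the gas phase, energies are told in electronic energy and a barrier is measured from the separated molecules, save where something else is named. The calculation finds a 7.2 kcal/mol barrier above the separated molecules, in electronic energy at B3LYP-D3(BJ)/def2-SVP in the gas phase. For the reaction as a whole it has a -49.5 kcal/mol reaction energy between the separate, relaxed molecules of the two sides, in electronic energy at B3LYP-D3(BJ)/def2-SVP in the gas phase.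

What happens when the functional is kept and the basis set is exchanged? The step now carries a 6.6 kcal/mol barrier above the separated molecules, in electronic energy at B3LYP-D3(BJ)/6-31G(d)//B3LYP-D3(BJ)/def2-SVP in the gas phase. The whole reaction carries a -51.7 kcal/mol reaction energy between the separate, relaxed molecules of the two sides, in electronic energy at B3LYP-D3(BJ)/6-31G(d)//B3LYP-D3(BJ)/def2-SVP in the gas phase. From B3LYP-D3(BJ)/def2-SVP to B3LYP-D3(BJ)/6-31G(d)//B3LYP-D3(BJ)/def2-SVP the barrier, counted from the separated molecules, moves by 0.6 kcal/mol: the two values count as about the same; both barriers are in electronic energy in the gas phase.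

And when the functional is exchanged while the basis set of that last level stays? The saddle point now comes out with a 9.5 kcal/mol barrier above the separated molecules, in electronic energy at M06-2X/6-31G(d)//B3LYP-D3(BJ)/def2-SVP in the gas phase. The two sides are separated by a -55.0 kcal/mol reaction energy between the separate, relaxed molecules of the two sides, in electronic energy at M06-2X/6-31G(d)//B3LYP-D3(BJ)/def2-SVP in the gas phase. From B3LYP-D3(BJ)/def2-SVP to M06-2X/6-31G(d)//B3LYP-D3(BJ)/def2-SVP the barrier, counted from the separated molecules, rises by 2.3 kcal/mol; both barriers are in electronic energy in the gas phase.

The new functional can then be paired with a second basis set. This pairing assigns the step a 12.3 kcal/mol barrier above the separated molecules, in electronic energy at M06-2X/6-311+G(d,p)//B3LYP-D3(BJ)/def2-SVP in the gas phase. The reaction as a whole receives a -47.9 kcal/mol reaction energy between the separate, relaxed molecules of the two sides, in electronic energy at M06-2X/6-311+G(d,p)//B3LYP-D3(BJ)/def2-SVP in the gas phase. From B3LYP-D3(BJ)/def2-SVP to M06-2X/6-311+G(d,p)//B3LYP-D3(BJ)/def2-SVP the barrier, counted from the separated molecules, rises by 5.1 kcal/mol; both barriers are in electronic energy in the gas phase.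

One further pairing remains, with a functional and a basis set that both differ from those of the optimisation. Its single points yield a 12.7 kcal/mol barrier above the separated molecules, in electronic energy at ωB97M-V/def2-TZVP//B3LYP-D3(BJ)/def2-SVP in the gas phase. For the two sides they yield a -49.3 kcal/mol reaction energy between the separate, relaxed molecules of the two sides, in electronic energy at ωB97M-V/def2-TZVP//B3LYP-D3(BJ)/def2-SVP in the gas phase. From B3LYP-D3(BJ)/def2-SVP to ωB97M-V/def2-TZVP//B3LYP-D3(BJ)/def2-SVP the barrier, counted from the separated molecules, rises by 5.5 kcal/mol; both barriers are in electronic energy in the gas phase.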